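The bonds to be made and broken carry their labels in this reaction: `COc1ccccc1[N@H+:1](C)[BH3-:8].O=[C:7]=[O:2]>>COc1ccccc1[N:1](C)[BH2:8].O=[CH:7][OH:2]`. H1-O2 and H8-C7 form. H1-N1 and B8-H8 break.

As drawn, from left to right, this step is a transfer of two hydrogens from an amine borane to carbon dioxide.

Where does each hydrogen start, and where does it end? H1 stands on N1 and H8 stands on B8, and N1 and B8 are bonded to each other. N1 carries a formal positive charge and B8 a formal negative one. N1 further bears a methyl group and a benzene ring, and that ring carries a methoxy group next to the carbon bonded to N1. B8 keeps two further hydrogens. H1 ends on O2 and H8 ends on C7, both atoms of carbon dioxide, and C7-O2 drops to a single bond. The two sides of the arrow leave `[BH2:8][N:1](C)c1ccccc1OC`, with N1 and B8 free of formal charge, and `O=CO`.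

Which geometries carry the energies? The saddle point and the minima on both sides were optimised at B3LYP-D3(BJ)/def2-SVP, and every other level here is a single point on those geometries. Two questions stay open: how high is the barrier, and how far does that number differ from level to level?

How high is it at the geometry's own level? Unless the sentence names something else, read every energy as electronic energy at B3LYP-D3(BJ)/def2-SVP in the gas phase and every barrier as measured from the separated molecules. The calculation gives a 17.0 kcal/mol barrier above the separated molecules, in electronic energy at B3LYP-D3(BJ)/def2-SVP in the gas phase. The step itself comes with a reaction energy of 1.0 kcal/mol between the separate, relaxed molecules of the two sides, in electronic energy at B3LYP-D3(BJ)/def2-SVP in the gas phase.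

What does a change of basis set give, with the functional kept? The single point at B3LYP-D3(BJ)/6-31G(d) yields a 19.6 kcal/mol barrier above the separated molecules, in electronic energy at B3LYP-D3(BJ)/6-31G(d)//B3LYP-D3(BJ)/def2-SVP in the gas phase. Beside it stands a reaction energy of 1.8 kcal/mol between the separate, relaxed molecules of the two sides, in electronic energy at B3LYP-D3(BJ)/6-31G(d)//B3LYP-D3(BJ)/def2-SVP in the gas phase. Set against B3LYP-D3(BJ)/def2-SVP, B3LYP-D3(BJ)/6-31G(d)//B3LYP-D3(BJ)/def2-SVP raises the barrier, counted from the separated molecules, by 2.6 kcal/mol; both barriers are in electronic energy in the gas phase.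

What does a change of functional give, with the basis set of the geometry's own level kept? The next single point, at PBE0-D3(BJ)/def2-SVP, arrives at a 15.3 kcal/mol barrier above the separated molecules, in electronic energy at PBE0-D3(BJ)/def2-SVP//B3LYP-D3(BJ)/def2-SVP in the gas phase. Its companion is a reaction energy of 1.4 kcal/mol between the separate, relaxed molecules of the two sides, in electronic energy at PBE0-D3(BJ)/def2-SVP//B3LYP-D3(BJ)/def2-SVP in the gas phase. Set against B3LYP-D3(BJ)/def2-SVP, PBE0-D3(BJ)/def2-SVP//B3LYP-D3(BJ)/def2-SVP lowers the barrier, counted from the separated molecules, by 1.7 kcal/mol; both barriers are in electronic energy in the gas phase.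

One level remains, and it differs from the geometry's own in functional and basis set alike. What does ωB97X-D/def2-TZVP give? This single point comes to a 25.0 kcal/mol barrier above the separated molecules, in electronic energy at ωB97X-D/def2-TZVP//B3LYP-D3(BJ)/def2-SVP in the gas phase. With it goes a reaction energy of 2.6 kcal/mol between the separate, relaxed molecules of the two sides, in electronic energy at ωB97X-D/def2-TZVP//B3LYP-D3(BJ)/def2-SVP in the gas phase. Set against B3LYP-D3(BJ)/def2-SVP, ωB97X-D/def2-TZVP//B3LYP-D3(BJ)/def2-SVP raises the barrier, counted from the separated molecules, by 8.0 kcal/mol; both barriers are in electronic energy in the gas phase.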